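Student: What happens to the bonds when this azide and this alkene react, and how high is the barrier on the way?

Tutor: Start with what is drawn, and take the azide, `N#CC[N:4]=[N+:2]=[N-:5]`. Its three nitrogens form a chain that runs N4, N2, N5. N4 stands at one end and carries a methylene group, and that methylene group carries the cyano group. N2 in the middle has the formal positive charge. N5 at the other end has the formal negative charge and carries no group at all.

Now the alkene, `C/[CH:6]=[CH:1]\C1CCC1`. Its double bond joins C1 and C6, and each of these two carbons has one hydrogen. C6 carries a methyl group, and C1 carries a cyclobutyl group. That ring has four carbons.

The drawn result is `C[C@@H:6]1[N:5]=[N:2][N:4](CC#N)[C@@H:1]1C1CCC1`. Read the labels there with care. N4 is now bonded to C1, and N5 is bonded to C6, so a ring of five atoms closes. N4-C1 and N5-C6 are the two new bonds. C1-C6 drops to a single bond, and so does N4-N2. The nitrogen with the cyano-bearing methylene group ends up next to the carbon with the cyclobutyl group, and the methyl-bearing carbon sits next to N5. The methyl group, the cyclobutyl group and the cyano group all stay as they are drawn.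

The step drawn here, read from left to right, is a 1,3-dipolar cycloaddition of an azide to an alkene.

Now let us walk along the path. Unless something else is named, an energy here is an electronic energy at B3LYP-D3(BJ)/def2-SVP in the gas phase and a barrier is counted from the complex of the two partners. By bond order is meant the Wiberg bond order in the IAO basis, by charge the IAO charge. Keep your eye on the two new bonds, N4-C1 and N5-C6: the point at 27% of the stretch of the path in which the bonds change has an electronic energy at B3LYP-D3(BJ)/def2-SVP in the gas phase of 15.4 kcal/mol above the complex of the two partners, with 2.38 Å for N4-C1 (bond order 0.16), 2.28 Å for N5-C6 (0.21).

Where does the transition state lie? The transition state comes at 41% of the stretch of the path in which the bonds change.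

How high does it stand? The calculation finds a barrier of 16.8 kcal/mol at B3LYP-D3(BJ)/def2-SVP in the gas phase, in electronic energy, above the complex of the two partners. Right beside that barrier stands a barrier of 21.6 kcal/mol at ωB97M-V/def2-TZVP//B3LYP-D3(BJ)/def2-SVP in the gas phase, in electronic energy, above the complex of the two partners.

How far have the two forming bonds come at that transition state? The two forming bonds have made 33% of their change in bond order at the transition state, on average: by that measure (under 40% early, over 60% late) it is early; where it lies on the way, in per cent of the stretch, is another measure.

The path runs in one stage.

Now look at N4-C1 and N5-C6 again: the point at 99% of the stretch of the path in which the bonds change has an electronic energy at B3LYP-D3(BJ)/def2-SVP in the gas phase of 14.5 kcal/mol below the complex of the two partners, with 1.64 Å for N4-C1 (bond order 0.87), 1.51 Å for N5-C6 (0.95).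

At 99% of that stretch the path is not yet at its end: the energy there lies 10.2 kcal/mol above the minimum at the product end of the path. For the whole step the calculation gives a -24.7 kcal/mol reaction energy at B3LYP-D3(BJ)/def2-SVP in the gas phase, in electronic energy, between the minima at the two ends of the path.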